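Which bonds change in the step `[CH:1]#[N+:4][CH2-:5].C[C:6]#[C:8]c1ccccc1Cl>>C[C:6]1=[C:8](c2ccccc2Cl)[CH:1]=[N:4][CH2:5]1`, between which atoms, and what stands at each reacting atom? Two bonds have to be made, C1-C8 and C5-C6, and none has to be broken outright. Both join an end of the three-atom chain C1, N4, C5 to a carbon of the alkyne. As drawn, from left to right, this step is a 1,3-dipolar cycloaddition of a nitrile ylide to an alkyne. In the ylide, C1 bears one hydrogen and a triple bond to N4, N4 carries the formal positive charge, and C5, with two hydrogens, carries the formal negative charge. The other reactant is an alkyne with two different ends: C6 bears a methyl group, and C8 bears a phenyl ring with a chlorine ortho to the point of attachment. The aryl-bearing carbon C8 meets C1, and the methyl-bearing carbon C6 meets C5. C8-C6 drops to a double bond, and the triple bond at C1 becomes a carbon-nitrogen double bond. With both formal charges gone, the product is a neutral five-membered ring of four carbons and one nitrogen. A barrier is counted from the separated molecules; a solvent model enters by single points alone, on the geometries optimised in the gas phase; the barriers told here are electronic energies, all at B3LYP-D3(BJ)/def2-SVP. This step's barrier is 7.7 kcal/mol in the gas phase and 8.9 kcal/mol in a conductor-like polarizable continuum model of toluene; that makes a shift of +1.2 kcal/mol. Looking at all 305 counted steps of this class, eight of ten shifts lie from +0.6 kcal/mol to +1.4 kcal/mol, around a median of +1.0 kcal/mol; this step is one of the counted; it lies within that span. Turning to a further step of this class, the estimate of the barrier in the conductor-like model of toluene is the value in the gas phase plus 1.0 kcal/mol, the margin being 0.4 kcal/mol, the farthest that the span runs from its median; the margin speaks of the shift alone and leaves open whether the continuum model is right. This step's barrier by the rule is 7.7 kcal/mol plus 1.0 kcal/mol, which is 8.7 kcal/mol, and the calculation in the conductor-like model of toluene has 8.9 kcal/mol; the gap, 0.2 kcal/mol, lies inside the margin; had nothing been added, 1.2 kcal/mol would lie between the two.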